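Two bonds have to be made in `N#C[C:9]1=[CH:6]C[CH:1]=[CH:3]1.C[C:7](C1CC1)=[S:5]>>C[C@:7]1(C2CC2)[C@@H:6]2C[C@@H:1]([CH:3]=[C:9]2C#N)[S:5]1`: C6-C7 and C1-S5. I start with the five-membered ring. It carries a cyano group on C9, and its diene runs from C6 to C1, with a methylene carbon closing the ring between those two ends. The partner has the double bond C7-S5, and C7 bears a methyl group and a cyclopropyl group. C6 bonds to C7, C1 bonds to S5, and the old ring gains a two-atom bridge. Now the bookkeeping. C6-C9 drops to a single bond. C3-C1 drops to a single bond. C7-S5 drops to a single bond. C3-C9 rises to a double bond.

The step drawn here, read from left to right, is a hetero-Diels-Alder reaction of a diene with a thiocarbonyl compound.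

I turn to the saddle point. Its reacting atoms form a ring of six atoms, and the shape is endo, with cyclopropyl as the reference group. The saddle point and the minima on both sides were optimised at B3LYP-D3(BJ)/def2-SVP. Every other level here is a single point on those structures. How high is the barrier? How far does the number differ from level to level? I settle the convention now. Here the level is B3LYP-D3(BJ)/def2-SVP in the gas phase, energies are told in electronic energy and a barrier is measured from the separated molecules, save where something else is named.

I begin with the level of the optimisation, which gives a barrier of 5.2 kcal/mol at B3LYP-D3(BJ)/def2-SVP in the gas phase, in electronic energy, above the separated molecules. I take the first single-point level, and the calculation returns a barrier of 11.2 kcal/mol at ωB97M-V/def2-TZVP//B3LYP-D3(BJ)/def2-SVP in the gas phase, in electronic energy, above the separated molecules. The second single-point level brings a barrier of 12.3 kcal/mol at ωB97X-D/6-311+G(d,p)//B3LYP-D3(BJ)/def2-SVP in the gas phase, in electronic energy, above the separated molecules.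

Now the reaction energies, in the same order. The optimisation level assigns the step a reaction energy of -24.4 kcal/mol at B3LYP-D3(BJ)/def2-SVP in the gas phase, in electronic energy, between the separate, relaxed molecules of the two sides. The first single point assigns it a reaction energy of -26.8 kcal/mol at ωB97M-V/def2-TZVP//B3LYP-D3(BJ)/def2-SVP in the gas phase, in electronic energy, between the separate, relaxed molecules of the two sides. The second assigns it a reaction energy of -25.2 kcal/mol at ωB97X-D/6-311+G(d,p)//B3LYP-D3(BJ)/def2-SVP in the gas phase, in electronic energy, between the separate, relaxed molecules of the two sides.

That leaves the shifts against the level of the geometry. What separates each single-point barrier from the starting number? I take them one at a time. Going from B3LYP-D3(BJ)/def2-SVP to ωB97M-V/def2-TZVP//B3LYP-D3(BJ)/def2-SVP, in electronic energy in the gas phase, raises the barrier, counted from the separated molecules, by 6.0 kcal/mol. I note that and take the other one. Going from B3LYP-D3(BJ)/def2-SVP to ωB97X-D/6-311+G(d,p)//B3LYP-D3(BJ)/def2-SVP, in electronic energy in the gas phase, raises the barrier, counted from the separated molecules, by 7.1 kcal/mol.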